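Read from the structures, a bromine and a carbonyl oxygen sit on one carbon of the oxoketene, and a methyl group sits on one end of the alkyne: `Br[C:1]([CH:4]=[C:7]=[O:5])=[O:6].C[C:9]#[CH:3]>>C[c:9]1[c:7](=[O:5])[cH:4][c:1](Br)[o:6][cH:3]1`. The step drawn here, read from left to right, is a [4+2] cycloaddition of an alpha-oxoketene with an alkyne to a 4H-pyran-4-one. The molecule `[O:5]=[C:7]=[CH:4][C:1](=[O:6])Br` is an open chain, and its two reacting ends are the carbonyl oxygen O6, on the bromine-bearing carbon C1, and the ketene carbon C7. The molecule `[CH:3]#[C:9]C` is a terminal alkyne, with a hydrogen on C3 and the methyl group on C9. The product `C[c:9]1[cH:3][o:6][c:1](Br)[cH:4][c:7]1=[O:5]` is a six-membered ring of five carbons and one oxygen. In it, O6 is the ring oxygen and C7 is the ketone carbon, with O5 as its oxygen. Two bonds are new on the product side: O6-C3 joins the carbonyl oxygen to the hydrogen-bearing alkyne end, and C7-C9 joins the ketene carbon to the methyl-bearing end. No pair of atoms loses its bond outright. The triple bond C3-C9 is drawn double in the product, O6-C1 drops to a single bond, C4-C7 drops to a single bond, and C1-C4 rises to a double bond. In this class two molecules become one; a reaction energy here is the product side's energy less the reactant side's, taken between the separate, relaxed molecules of the two sides; energies, geometries and harmonic frequencies alike come from B3LYP-D3(BJ)/def2-SVP, gas phase; each species counts as an ideal gas at 1 atm, 298.15 K. The correction of this step is +18.3 kcal/mol: its reaction energy is -50.0 kcal/mol in electronic energy and -31.7 kcal/mol in free energy. By itself the entropy term is +14.3 kcal/mol: of two molecules' translation and rotation only one molecule's is left in the product; zero-point energy and thermal enthalpy make up the other +4.0 kcal/mol of the correction. Leaving the class aside and counting all 22,021 computed steps in which two molecules become one, none larger than 28 non-hydrogen atoms, around a median of +18.1 kcal/mol, four in five of the corrections lie from +16.1 kcal/mol to +19.7 kcal/mol; a step of an unknown class can go by this: add 18.1 kcal/mol to its electronic reaction energy, give or take 2.0 kcal/mol. That margin comes from the classes counted, most of them cycloadditions, and does not hold for every class: many steps that join two molecules add only about 15 kcal/mol. Counting this class alone, 277 steps give a median correction of +18.8 kcal/mol, four in five between +17.5 kcal/mol and +20.1 kcal/mol; this step's own correction lies inside that range. For a further step of the class: add 18.8 kcal/mol to its electronic reaction energy to obtain the one in free energy; margin 1.3 kcal/mol, that range's farthest reach from its median; a margin here is on the correction alone, not on the reaction energy's own accuracy. Worked on this step, the rule by the count of molecules gives -31.9 kcal/mol; computed: -31.7 kcal/mol; 0.2 kcal/mol apart, inside the count's margin of 2.0 kcal/mol. The class's rule yields -50.0 kcal/mol plus 18.8 kcal/mol, that is -31.2 kcal/mol, and leaves 0.5 kcal/mol to the computed -31.7 kcal/mol: inside the class's margin of 1.3 kcal/mol; on this step the rule by the count of molecules is the closer of the two.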